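`O=[C:8]=[C:3](F)F.CN(C)C(=O)C[C:1]#[CH:5]`

Two fluorine atoms sit on C3 of the ketene, and its neighbour C8 carries the oxygen, so that the oxygen, C8 and C3 form a chain of two double bonds. In the alkyne, C5 is the terminal carbon and carries one hydrogen, whereas C1 is the internal carbon and carries a methylene group. That methylene carbon links C1 to the carbonyl carbon of a dimethylamide group, whose nitrogen bears two methyl groups. The reaction as drawn is `O=[C:8]=[C:3](F)F.CN(C)C(=O)C[C:1]#[CH:5]>>CN(C)C(=O)C[C:1]1=[CH:5][C:3](F)(F)[C:8]1=O`. The step drawn here, read from left to right, is a [2+2] cycloaddition of a ketene with an alkyne to a cyclobutenone. Reading the labels across the arrow, each ketene carbon finds one alkyne carbon as a partner: C3 is joined to the terminal C5, and C8 to the internal C1. Two bonds form, C3-C5 and C8-C1. C3-C8 drops to a single bond. C1-C5 is drawn triple in the alkyne and double on the right of the arrow. The molecule on the right contains a ring of four carbon atoms. Within it, C3 keeps both fluorine atoms and C8 keeps the oxygen as a ketone group; C5 keeps its hydrogen, and C1 keeps the side chain that ends in the dimethylamide group.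

Where on the path does the transition state lie? The transition state is reached at 18% of the stretch of the path in which the bonds change. Unless something else is named, barriers are counted from the complex of the two partners and given in electronic energy, in the gas phase, at B3LYP-D3(BJ)/def2-SVP. How high is the transition state? The calculation gives a barrier that comes to 8.4 kcal/mol above the complex of the two partners, in electronic energy at B3LYP-D3(BJ)/def2-SVP in the gas phase. Beside it stands a barrier that comes to 10.6 kcal/mol above the complex of the two partners, in electronic energy at ωB97M-V/def2-TZVP//B3LYP-D3(BJ)/def2-SVP in the gas phase. For the two forming bonds, C3-C5 and C8-C1, bond orders are Wiberg bond orders in the IAO basis. How far have these two bonds come at the transition state? At the transition state the two forming bonds stand, on average, at 22% of their change in bond order; under 40% counts as early and over 60% as late, so it is early; the per cent of the stretch measures something else, the place on the way. Do C3-C5 and C8-C1 change together, or one after the other? Along the path C3-C5 lags behind C8-C1. The path runs in two stages through a single transition state, with no minimum between them. At which places on the way does each bond pass the midpoint of its change? C8-C1 reaches half of its change at 22% of the stretch of the path in which the bonds change, and C3-C5 reaches half of its change at 65% of that stretch.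

The pairs to watch are C8 with C1 and C3 with C5: once 24% of the stretch of the path in which the bonds change lies behind, the electronic energy at B3LYP-D3(BJ)/def2-SVP in the gas phase has come to 7.0 kcal/mol above the complex of the two partners; C3-C5 measures 2.68 Å (bond order 0.18), C8-C1 measures 1.71 Å (0.58). Attention stays on the same two pairs of atoms, C3 with C5 and C8 with C1: once 99% of that stretch lies behind, the energy has come to -33.8 kcal/mol; C3-C5 measures 1.61 Å (bond order 0.91), C8-C1 measures 1.49 Å (0.98). From the point at 99% of that stretch the energy has 35.1 kcal/mol yet to fall to the minimum at the product end of the path. The full step has a reaction energy of -68.9 kcal/mol between the minima at the two ends of the path, in electronic energy at B3LYP-D3(BJ)/def2-SVP in the gas phase.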